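What can be read off the drawings alone? The ether `C[O:5][CH:3](C)[CH3:1]` carries a methoxy group on C3 through O5, and C3 also bears two methyl groups, one of which is C1 with the hydrogen H1. The amide `N[CH:8]=[O:4]` has an amino group on the carbonyl carbon C8, which is doubly bonded to O4. The labelled reaction is `C[O:5][CH:3](C)[CH3:1].N[CH:8]=[O:4]>>C[CH:3]=[CH2:1].C[O:5][CH:8](N)[OH:4]`. Two bonds break, C1-H1 and C3-O5. Two bonds form, O5-C8 and H1-O4. C3-C1 rises to a double bond and C8-O4 drops to a single bond. The products are propene, `C=CC`, and `COC(N)O`. The reacting atoms form a ring of six atoms at the transition state.

What would one say with no number at hand? The forecaster reasoned that a saturated ether offers the hydrogen transfer no assistance from a pi system, and it reasoned that C1 is an unactivated methyl carbon. It thought that the amino group on C8 should make O4 the better acceptor of the hydrogen but should make C8 the poorer target for O5. The methyl groups on C3 were expected to be the main help available. The barrier should therefore be very high, in the forecaster's view. The forecaster argued that the heavy atoms should move at the outset, with O5 leaving C3 and attaching to C8. Only then would C1-H1 lengthen, and H1-O4 was expected to form at the very end. The forecaster pictured a path in two stages over a single saddle. The forecaster judged the reaction to be uphill, so the transition state should be late.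

Before any number can be weighed, it has to be clear what it refers to. For the energies, the level is B3LYP-D3(BJ)/def2-SVP in the gas phase and the energies are given in electronic energy, unless something else is named; a barrier is counted from the complex of the two partners. For the bonds, the bond orders are of Wiberg's kind, in the IAO basis and the charges are IAO charges.

Where do the four changing bonds stand at the reactant end of the path? In the calculation, 1% into the stretch of the path in which the bonds change, the electronic energy at B3LYP-D3(BJ)/def2-SVP in the gas phase stands at 17.4 kcal/mol above the complex of the two partners; O5-C8 is 2.27 Å long (bond order 0.07), H1-O4 is 1.80 Å long (0.05), C1-H1 is 1.09 Å long (0.89), C3-O5 is 1.48 Å long (0.91).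

The next thing to look at is the middle of the stretch, and there all four bonds of the ring at once. At that place, 50% into that stretch the energy stands at 58.1 kcal/mol; O5-C8 is 1.91 Å long (bond order 0.31), H1-O4 is 1.42 Å long (0.22), C1-H1 is 1.19 Å long (0.65), C3-O5 is 1.96 Å long (0.53).

Does the hydrogen leave C1 ahead of its arrival at O4? On the sequence: the blind forecast that C1-H1 would change before H1-O4 along the path does not hold: along the path C1-H1 and H1-O4 change together. And how many stages does the path have? The forecast that the path would run in two stages does not hold: the path runs in one stage.

Where on the path does the saddle point lie? As for its position, the forecast that the transition state would be late does not hold: judged by how far the bond changes have come, the transition state is central.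

How high is the climb? The optimised saddle point stands for a barrier in electronic energy above the complex of the two partners at B3LYP-D3(BJ)/def2-SVP in the gas phase that comes to 62.2 kcal/mol. Single-point energies on the same geometries yield a barrier in electronic energy above the complex of the two partners at ωB97M-V/def2-TZVP//B3LYP-D3(BJ)/def2-SVP in the gas phase that comes to 67.6 kcal/mol. Concerning the height, the blind forecast of 50.0 kcal/mol for the barrier in electronic energy above the complex of the two partners at B3LYP-D3(BJ)/def2-SVP in the gas phase lies 12.2 kcal/mol under the calculated value.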